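Student: Can you walk me through this step, from one end of the path to the other? `C[n:8]1[n:9][c:2](-c2cccc(F)c2)[o:4][c:1]1=O>>C[N-:8][N+:9]#[C:2]c1cccc(F)c1.O=[C:1]=[O:4]`

Tutor: Gladly. Start with the drawing and read off what sits where. The reactant is built on a five-membered ring that holds two carbon atoms, two nitrogen atoms and one oxygen atom. Go round it by the labels: C1 is bonded to O4, O4 to C2, C2 to N9, N9 to N8, and N8 back to C1. Each of the two ring carbons carries a group. C1 bears a carbonyl oxygen, which stands outside the ring. C2 bears a phenyl ring with a fluorine atom in the meta position. N8 carries a methyl group, and N9 carries no substituent at all.

Now compare the two sides of the arrow. On the right, C1, O4 and the carbonyl oxygen make up carbon dioxide. The other fragment keeps the methyl group on N8 and the fluorinated phenyl ring on C2. In that fragment N8 has a formal negative charge, N9 has a formal positive charge, and N9 and C2 are drawn with a triple bond. Two bonds of the ring must therefore break, C2-O4 and N8-C1. These two bonds are what ties the unit of C1 and O4 to the rest of the ring. The step drawn here, read from left to right, is a loss of carbon dioxide from a 1,3,4-oxadiazol-2(3H)-one to a nitrile imine.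

Now we go along the path with numbers, and two conventions come in here. What follows is electronic energy at B3LYP-D3(BJ)/def2-SVP in the gas phase wherever nothing else is named, with each barrier counted from the minimum at the reactant end of the path. The charges are IAO charges and the bond orders are of Wiberg's kind, in the IAO basis.

Keep your eye on C2-O4 and N8-C1: 1% into the stretch of the path in which the bonds change, the electronic energy at B3LYP-D3(BJ)/def2-SVP in the gas phase stands at 14.0 kcal/mol above the minimum at the reactant end of the path; C2-O4 is 1.49 Å long (bond order 0.97), N8-C1 is 1.38 Å long (1.11).

Do these two bonds change together, or one after the other? Along the path C2-O4 changes before N8-C1. In figures, C2-O4 is half changed at 27% of the stretch of the path in which the bonds change, and N8-C1 is half changed at 56% of that stretch. Along the path the bonds change in one stage.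

Where does the transition state lie? The transition state comes at 54% of the stretch of the path in which the bonds change. Judged by how far the bond changes have come at the transition state, 68% on average (under 40% early, over 60% late), the transition state is late; the per cent of the stretch says where it lies on the way, which is another measure.

And at that transition state, which of the two ring bonds has come further? At the transition state, C2-O4 is further along than N8-C1.

How high does the transition state stand? Here the calculation finds a barrier in electronic energy above the minimum at the reactant end of the path at B3LYP-D3(BJ)/def2-SVP in the gas phase that comes to 55.3 kcal/mol. Beside it stands a barrier in electronic energy above the minimum at the reactant end of the path at ωB97M-V/def2-TZVP//B3LYP-D3(BJ)/def2-SVP in the gas phase that comes to 61.8 kcal/mol.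

Now read C2-O4 and N8-C1 once more: 98% into the stretch of the path in which the bonds change, the electronic energy at B3LYP-D3(BJ)/def2-SVP in the gas phase stands at 48.5 kcal/mol above the minimum at the reactant end of the path; C2-O4 is 2.94 Å long (bond order 0.01), N8-C1 is 2.22 Å long (0.14).

The point at 98% of that stretch is not the path's end: its energy stands 5.5 kcal/mol above the minimum at the product end of the path. The step as a whole has a reaction energy of 43.0 kcal/mol in electronic energy between the minima at the two ends of the path at B3LYP-D3(BJ)/def2-SVP in the gas phase.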